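`CC(=O)/[CH:9]=[N+:5](/C)[O-:6].COC(=O)CC[C:4]#[CH:8]>>COC(=O)CC[C:4]1=[CH:8][O:6][N:5](C)[C@@H:9]1C(C)=O`

`CC(=O)/[CH:9]=[N+:5](/C)[O-:6].COC(=O)OC[C:4]#[CH:8]>>COC(=O)OC[C:4]1=[CH:8][O:6][N:5](C)[C@@H:9]1C(C)=O`

One class holds both reactions shown: taken from left to right as drawn, either one is a 1,3-dipolar cycloaddition of a nitrone to an alkyne.

One group differs between the two structures: a methylene carbon on C4 carries a (methoxycarbonyl)methyl group in the (methoxycarbonyl)methyl member and a methoxycarbonyloxy group in the methoxycarbonyloxy member. The left-hand side of each reaction holds two molecules. One is the nitrone, shared by both members: C9 bears an acetyl group and a hydrogen and is double-bonded to N5, N5 bears a methyl group and a formal positive charge, and O6 on N5 bears a formal negative charge. The other is a terminal alkyne with a triple bond between C4 and C8; C8 carries a hydrogen and C4 carries the methylene carbon. The right-hand side of each reaction is one molecule, with a ring of five atoms in the order C4, C8, O6, N5, C9. Two bonds are new on that side: C9-C4 forms between the nitrone carbon and the substituted alkyne carbon, and O6-C8 forms between the nitrone oxygen and the terminal alkyne carbon. C9-N5 drops to a single bond, C4-C8 is a double bond where the left-hand side has a triple bond, and the formal charges on N5 and O6 are gone. The changed group stands one carbon away from C4 on each side: on the left it is attached through the methylene carbon to an alkyne carbon, on the right through that methylene carbon to a ring atom.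

Reactants and products keep their gas-phase structures, and the solvent model is applied to these in a single-point calculation; neither the kind of energy nor the level changes: each number is an electronic reaction energy at B3LYP-D3(BJ)/def2-SVP; right-hand side less left-hand side, taken between the separate, relaxed molecules of the two sides: that is either member's reaction energy; which member has the lower, that is the more negative, reaction energy is said only for differences above 1.0 kcal/mol.

Taken in the gas phase, the reaction energy is -49.9 kcal/mol in the (methoxycarbonyl)methyl member's case and -52.0 kcal/mol in the methoxycarbonyloxy member's; the two differ by 2.1 kcal/mol, with the methoxycarbonyloxy member the lower.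

In a conductor-like polarizable continuum model of acetonitrile the (methoxycarbonyl)methyl member shows a reaction energy of -43.9 kcal/mol, the methoxycarbonyloxy member one of -46.1 kcal/mol: a difference of 2.2 kcal/mol, and the methoxycarbonyloxy member lies lower.

The methoxycarbonyloxy member's reaction energy less the (methoxycarbonyl)methyl member's equals the energy of an exchange on paper, in which the methoxycarbonyloxy member's reaction runs forwards and the (methoxycarbonyl)methyl member's backwards.

From the gas phase to the conductor-like model of acetonitrile, +6.0 kcal/mol is the shift of the (methoxycarbonyl)methyl member's reaction energy and +5.9 kcal/mol that of the methoxycarbonyloxy member's; the difference between the two changes by 0.1 kcal/mol, from -2.1 kcal/mol to -2.2 kcal/mol.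

Within the class (482 counted pairs from 461 reactions), by size, reaction energies shift by 5.3 kcal/mol in the median and differences change by 0.4 kcal/mol; eight in ten differences change by no more than 0.9 kcal/mol; for the 315 pairs that can be ranked in the gas phase, the ranking in the conductor-like model of acetonitrile is the same in 285, reversed in none and too close to call in 30; the pairs counted for the class include this pair.

For a pair of the class that was not counted, no correction is applied: the difference in the gas phase is taken over in the conductor-like model of acetonitrile, and eight times out of ten that misses by 0.9 kcal/mol or less; in 285 of the 315 ranked pairs the lower member stays the same; for a single reaction energy the median shift is 5.3 kcal/mol: at least twice a difference's 0.4 kcal/mol; the counts compare one setting with the other and give no verdict on the continuum model.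

This pair: a change of 0.1 kcal/mol in the difference, within the 0.9 kcal/mol that covers eight pairs in ten; the methoxycarbonyloxy member stays the lower member, in the gas phase and in the conductor-like model of acetonitrile.

How often such an estimate holds was counted on some computed cases of the class; for further cases it may hold less often.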